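Let's start with what is drawn on the board. We write the cyanomethyl member in full: `[CH:2]#[N+:7][S-:6].C[C:3](C)=[CH:4]CC#N>>C[C:3]1(C)[CH:2]=[N:7][S:6][C@@H:4]1CC#N`. On one side we have `[CH:2]#[N+:7][S-:6]`, with C2, N7 and S6 in a row. On the other side we have the alkene `C[C:3](C)=[CH:4]CC#N`. C3 carries two methyl groups, and C4 carries a hydrogen and the cyanomethyl group. Two bonds form, C2-C3 and S6-C4. The product as drawn holds a five-membered ring.

The second member keeps all of this and swaps one group: in `C[C:3](C)=[CH:4]c1cccnc1` a 3-pyridyl ring stands on C4. The change sits directly on the atom that takes up the new bond to S6.

What would we look for from the structures alone? The forecaster reasoned that the 3-pyridyl ring would be conjugated with the double bond. It reasoned that character building up at C4 would spread into that ring. The forecaster thought the cyano group could only withdraw electron density inductively across its saturated carbon. From these structures one would expect the 3-pyridyl member to have the lower barrier. The forecaster guessed a size for that gap as well.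

Barriers are counted from the separated molecules; unless something else is named they are given in electronic energy, in the gas phase, at ωB97M-V/def2-TZVP//B3LYP-D3(BJ)/def2-SVP. On the ordering of the pair, the blind forecast that the 3-pyridyl member would have the lower barrier does not hold: the barrier in electronic energy above the separated molecules at ωB97M-V/def2-TZVP//B3LYP-D3(BJ)/def2-SVP in the gas phase for the cyanomethyl member, 10.6 kcal/mol, is lower than that for the 3-pyridyl member, 12.0 kcal/mol. The blind forecast of 2.0 kcal/mol for the gap by which the 3-pyridyl member would lie below the other, both barriers taken in electronic energy above the separated molecules at ωB97M-V/def2-TZVP//B3LYP-D3(BJ)/def2-SVP in the gas phase, came out 3.4 kcal/mol too large. In the calculation, the barrier in electronic energy above the separated molecules at ωB97M-V/def2-TZVP//B3LYP-D3(BJ)/def2-SVP in the gas phase of the 3-pyridyl member lies 1.4 kcal/mol above that of the cyanomethyl member.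

Now we look at each transition state, with one convention on the board: the bond orders are of Wiberg's kind, in the IAO basis and the charges are IAO charges, at B3LYP-D3(BJ)/def2-SVP. The transition state is early in both members. Each saddle point has two forming bonds for us to read. The optimised structure of the cyanomethyl member has 2.21 Å for C2-C3 and 2.83 Å for S6-C4 at the transition state of the cyanomethyl member, and that of the 3-pyridyl member has 2.19 Å for C2-C3 and 2.95 Å for S6-C4 at the transition state of the 3-pyridyl member.

The group was changed on C4. Our question therefore goes to the bond at that atom. Here S6-C4 at the transition state of the 3-pyridyl member, 2.95 Å, is longer than that bond at the transition state of the cyanomethyl member, 2.83 Å. Turning to the remaining reacting centres, the two members are about the same in the C2-C3 distance, the charge on C2, the charge on S6, the charge on C3 and the charge on C4, all at the transition state.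

Where does the step end? For the whole step, the reaction energy in electronic energy between the separate, relaxed molecules of the two sides at ωB97M-V/def2-TZVP//B3LYP-D3(BJ)/def2-SVP in the gas phase for the cyanomethyl member, -52.1 kcal/mol, and that for the 3-pyridyl member, -51.4 kcal/mol, are about the same. One more pair of numbers belongs on the board. The barrier in electronic energy above the separated molecules at B3LYP-D3(BJ)/def2-SVP in the gas phase for the cyanomethyl member, 5.8 kcal/mol, and that for the 3-pyridyl member, 6.2 kcal/mol, are about the same.

Does the S6-C4 distance at the transition state go along with the barrier in this pair?

In this pair the lower barrier in electronic energy above the separated molecules at ωB97M-V/def2-TZVP//B3LYP-D3(BJ)/def2-SVP in the gas phase goes with the shorter S6-C4 distance at the transition state.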